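In `Cc1ccc([C:6]2=[CH:4][C@@H:3]([SiH3:7])[CH:2]=[CH:8]2)cc1>>Cc1ccc([C:6]2=[CH:8][C@H:2]([SiH3:7])[CH:3]=[CH:4]2)cc1` one new bond has to be made: Si7-C2 forms. One old bond has to go: Si7-C3 breaks. The silyl group leaves C3 for C2, its neighbour in the five-membered ring, and the aryl group stays on C6.

What becomes of the ring's double bonds? On the left they stand between C6 and C4 and between C2 and C8, and C3 holds the silicon. On the right they stand between C6 and C8 and between C3 and C4, and C2 holds the silicon. So C3-C4 rises to a double bond and C8-C6 rises to a double bond, while C2-C8 drops to a single bond and C6-C4 drops to a single bond.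

The step drawn here, read from left to right, is a [1,5]-sigmatropic shift of a silyl group around a cyclopentadiene ring.

Where do the structures of this step come from? The saddle point and the minima on both sides were optimised at B3LYP-D3(BJ)/def2-SVP. Every other level here is a single point on those geometries.

How high is the barrier on the level of the geometries, and what separates the two sides? The level is B3LYP-D3(BJ)/def2-SVP in the gas phase and the energies are given in electronic energy, unless something else is named; a barrier is counted from the reactant at its lowest located minimum. For the saddle point the calculation finds a 14.4 kcal/mol barrier in electronic energy above the reactant at its lowest located minimum at B3LYP-D3(BJ)/def2-SVP in the gas phase. Between the two sides it has a reaction energy of 0.0 kcal/mol in electronic energy between the separate, relaxed molecules of the two sides at B3LYP-D3(BJ)/def2-SVP in the gas phase.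

What do the single points give? Take M06-2X/6-311+G(d,p) next. The saddle point stands at a 12.6 kcal/mol barrier in electronic energy above the reactant at its lowest located minimum at M06-2X/6-311+G(d,p)//B3LYP-D3(BJ)/def2-SVP in the gas phase. The two sides are separated by a reaction energy of 0.0 kcal/mol in electronic energy between the separate, relaxed molecules of the two sides at M06-2X/6-311+G(d,p)//B3LYP-D3(BJ)/def2-SVP in the gas phase. In electronic energy in the gas phase, the change from B3LYP-D3(BJ)/def2-SVP to M06-2X/6-311+G(d,p)//B3LYP-D3(BJ)/def2-SVP lowers the barrier, counted from the reactant at its lowest located minimum, by 1.8 kcal/mol.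

And the remaining level, PBE0-D3(BJ)/def2-TZVP? Here the saddle point stands at an 11.5 kcal/mol barrier in electronic energy above the reactant at its lowest located minimum at PBE0-D3(BJ)/def2-TZVP//B3LYP-D3(BJ)/def2-SVP in the gas phase. The two sides are separated by a reaction energy of 0.0 kcal/mol in electronic energy between the separate, relaxed molecules of the two sides at PBE0-D3(BJ)/def2-TZVP//B3LYP-D3(BJ)/def2-SVP in the gas phase. In electronic energy in the gas phase, the change from B3LYP-D3(BJ)/def2-SVP to PBE0-D3(BJ)/def2-TZVP//B3LYP-D3(BJ)/def2-SVP lowers the barrier, counted from the reactant at its lowest located minimum, by 3.0 kcal/mol.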